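I look at the azide first: `COC[N:4]=[N+:5]=[N-:7]`. N4 carries the methoxymethyl group. N5 sits in the middle, bonded to N4 and N7. N7 is the bare end, with no group on it. Now the alkene: `CCC[C:2](C)=[CH2:6]`. C2 carries a methyl group and a propyl group. C6 is a methylene end with hydrogens only. Each partner has one end with groups on it and one end without them.

Two bonds must form. The ring that closes holds five atoms: C2, C6, N4, N5 and N7. That leaves a fork, with two ways to pair the ends. I write the first one down: `COC[N:4]=[N+:5]=[N-:7].CCC[C:2](C)=[CH2:6]>>CCC[C@:2]1(C)[N:7]=[N:5][N:4](COC)[CH2:6]1`. Here N4-C6 forms and N7-C2 forms. This path goes by the name substituted carbon at terminal nitrogen. Its product has C2 bonded to the bare N7, and the methylene end bonded to the nitrogen with the methoxymethyl group.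

Now the second way: `COC[N:4]=[N+:5]=[N-:7].CCC[C:2](C)=[CH2:6]>>CCC[C@@:2]1(C)[N:4](COC)[N:5]=[N:7][CH2:6]1`. Here N4-C2 forms and N7-C6 forms. This one is the substituted carbon at substituted nitrogen path. C2, with its two groups, ends up bonded to N4, with its methoxymethyl group. On both paths C2-C6 drops to a single bond, and N4-N5 drops to a single bond. Only the pairing differs. Which pairing has the lower barrier?

The forecaster reasoned that the alkene would be the nucleophilic partner. It reasoned that the alkene's highest occupied orbital would have its large lobe on C6. It reasoned that the azide's empty orbital would have its largest lobe on N7. The forecaster reasoned that matching those lobes would bond C6 to N7 and C2 to N4. The forecaster judged that this electronic matching would outweigh any objection from the methoxymethyl group. The forecaster expected that the substituted carbon at substituted nitrogen path would have the lower barrier.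

Energies are given in electronic energy at ωB97M-V/def2-TZVP//B3LYP-D3(BJ)/def2-SVP in the gas phase and a barrier is counted from the separated molecules, unless something else is named. The blind forecast that the substituted carbon at substituted nitrogen path would have the lower barrier does not hold: the barrier in electronic energy above the separated molecules at ωB97M-V/def2-TZVP//B3LYP-D3(BJ)/def2-SVP in the gas phase on the substituted carbon at substituted nitrogen path, 20.6 kcal/mol, and that on the substituted carbon at terminal nitrogen path, 21.5 kcal/mol, are about the same.

I note that and move on to the transition states. By bond order is meant the Wiberg bond order in the IAO basis, by charge the IAO charge, at B3LYP-D3(BJ)/def2-SVP. At each transition state the reacting atoms form a ring of five atoms. I start with the substituted carbon at terminal nitrogen path. N4-C6 has covered 34% of the way to its product bond order at the transition state of the substituted carbon at terminal nitrogen path, and N7-C2 has covered 35% of the way to its product bond order. I turn to the substituted carbon at substituted nitrogen path. N4-C2 has covered 29% of the way to its product bond order at the transition state of the substituted carbon at substituted nitrogen path, and N7-C6 has covered 37% of the way to its product bond order. Where on the way from reactants to products do these saddle points sit? The transition state is early in both paths.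

I come back to the two barriers and set them side by side. The barrier in electronic energy above the separated molecules at ωB97M-V/def2-TZVP//B3LYP-D3(BJ)/def2-SVP in the gas phase of the substituted carbon at terminal nitrogen path and that of the substituted carbon at substituted nitrogen path lie 0.9 kcal/mol apart, which counts as about the same. I commit to the plain statement here: the substituted carbon at substituted nitrogen path and the substituted carbon at terminal nitrogen path lie too close to name a winner.

Next I compare the charges at the two saddle points. I begin with the bare end nitrogen. The charge on N7 at the transition state of the substituted carbon at substituted nitrogen path, -0.17 e, and that at the transition state of the substituted carbon at terminal nitrogen path, -0.18 e, are about the same. Now the two carbons and N4, in that order. On the first path I read -0.25 e on C6 at the transition state of the substituted carbon at terminal nitrogen path, 0.02 e on C2 and -0.23 e on N4. Beside them I set -0.31 e on C6 at the transition state of the substituted carbon at substituted nitrogen path, 0.09 e on C2 and -0.25 e on N4.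

Now I go to the far end of each path, the two closed rings. The reaction energy in electronic energy between the separate, relaxed molecules of the two sides at ωB97M-V/def2-TZVP//B3LYP-D3(BJ)/def2-SVP in the gas phase on the substituted carbon at terminal nitrogen path, -34.1 kcal/mol, is lower than that on the substituted carbon at substituted nitrogen path, -32.4 kcal/mol.

One question remains: what do the barriers look like with the method used for the geometries? The barrier in electronic energy above the separated molecules at B3LYP-D3(BJ)/def2-SVP in the gas phase on the substituted carbon at substituted nitrogen path, 13.6 kcal/mol, is lower than that on the substituted carbon at terminal nitrogen path, 15.1 kcal/mol.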